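How high is the barrier when one aromatic ring swings past another? Before you answer, turn to the drawings. Here is `c1[c:8]2c(ccc1)s[cH:7][c:1]2-[c:6]1[c:5]([Cl:4])cc(C(=O)N2[C@H]3C[C@](CC(C)(C)C3)(C2)C)c([cH:2]1)Cl`, molecule A, and here is `[C@@H](C(F)(F)F)(CN1[C@@H](c2cc(ccc2)OC(C(F)F)(F)F)CC[c:10]2c1cc[cH:9][c:16]2-[c:15]1[cH:12]ccc(Cl)[c:13]1[Cl:11])O`, molecule B. Both energies and geometries come from the neural network potential OrbMol v2. What do the two share at the moving part? In each, the axis joins a benzene ring carrying chlorine to an aromatic ring fused to a further ring. The step, each time, is a biaryl-type turn through the plane. What differs there? In molecule A the axis ends on a thiophene ring, with its sulfur and a fused benzene ring, while in molecule B it ends on a benzene ring fused to a ring containing nitrogen.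

Look at the outer groups as well. The chlorinated ring of molecule A also holds a second chlorine and an amide carbonyl, and the amide nitrogen sits in a bridged bicyclic amine with methyl groups. In molecule B a second chlorine sits beside C13, the ring nitrogen carries a chain with a hydroxyl and a trifluoromethyl group, and the ring carbon next to that nitrogen holds a phenyl ring with a tetrafluoroethoxy group.

Begin with molecule A. Of the four atoms beside the axis of molecule A, C8 belongs to a fused ring, C7 bears a hydrogen, C5 bears a chlorine and C2 bears a hydrogen. Which atoms meet on the way through? Going through the plane brings C5 of molecule A past C7 and C2 past C8. How far does the ring swing? The twist about C6-C1 of molecule A moves from about 60° through 0° at the top of the barrier to about 55°. Where does the tightest contact lie? On the edge where C5 of molecule A faces C7, the closest contact at the top of the barrier is Cl4···H7 at 2.28 Å. Numbers mean gas-phase electronic energy, measured from the first minimum. The computation finds an 11.0 kcal/mol barrier for molecule A. One starting conformer of each molecule was followed. End minus start of molecule A is 0.0 kcal/mol, too little to call one the lower. The potential stands in for ωB97M-V in def2-TZVPD.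

Now take molecule B. Next to the axis of molecule B, C12 bears a hydrogen, C13 bears a chlorine, C9 bears a hydrogen and C10 belongs to a fused ring. Going through the plane brings C13 of molecule B past C9 and C12 past C10. And the swing of this ring? The twist about C15-C16 of molecule B goes from about 85° in the starting form to 4° at the top of the barrier and to about 75° in the final form. At the top of the barrier, where C13 of molecule B meets C9, Cl11···H9 is down to 2.19 Å. You can now read off a saddle point 25.5 kcal/mol above the start for molecule B. A single way over the top was computed for each molecule, and more may exist. End minus start of molecule B is 0.1 kcal/mol, too little to call one the lower. The molecules differ in more than the groups beside the axis. How do the two barriers compare? The barrier of molecule B is 14.5 kcal/mol higher than that of molecule A.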